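To make and break in `C[C:4](N[C:6](=O)[O:2]N)=[CH2:9]>>C[C:4]1([CH2:9][O:2]N)N[C:6]1=O`: C6-C4 forms, C9-O2 forms, C6-O2 breaks and C4-C9 drops to a single bond. What changes in this step is this: a carbon-carbon bond forms, a carbon-oxygen bond forms, a carbon-oxygen bond breaks and a carbon-carbon double bond becomes a single bond; the class of this step holds steps that start from one molecule, taken from a public data set and computed anew, that share one pattern of such changes with it. Of a structure only the changing bonds, and which of them have an atom in common, decide on membership; 10 non-hydrogen atoms is the largest member's size.

The reactant is a single neutral molecule, an open-chain carbamate with no ring anywhere in it. It holds two nitrogens. One stands between C4 and the carbonyl carbon C6 and bears one hydrogen; the other is an amino group at the end of the chain, bonded to O2. C4 is an alkene carbon: beside that first nitrogen it bears a methyl group and is double-bonded to C9, a terminal methylene. C6 bears the carbonyl oxygen, the chain nitrogen and O2, which is the ester oxygen of the carbamate. The product is a three-membered lactam, and its new ring is made of C4, the ring nitrogen and C6. C6 now bears the ring nitrogen, C4 and the carbonyl oxygen. C4 is now a saturated ring carbon that bears the methyl group and C9. C9 is now a methylene between C4 and O2, and O2 still carries the amino group.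

Geometries from B3LYP-D3(BJ)/def2-SVP; on them electronic energies in the gas phase, barriers from the minimum at the reactant end of the path. +0.1 kcal/mol: by so much this step's barrier moves from B3LYP-D3(BJ)/def2-SVP, 90.8 kcal/mol, to ωB97M-V/def2-TZVP, 90.9 kcal/mol. Of its class 125 steps are computed alike: for them that move has a median of +0.1 kcal/mol, and eight of ten lie between -1.9 kcal/mol and +3.1 kcal/mol: this step lies inside that span. In the median the class hardly moves, by +0.1 kcal/mol: what matters is the allowance; the barrier at ωB97M-V/def2-TZVP of a next step computed alike is estimated by its barrier at B3LYP-D3(BJ)/def2-SVP with the class's median added, give or take 3.0 kcal/mol: eight of ten or more of the counted steps lay inside. If nothing is added, this step's barrier at B3LYP-D3(BJ)/def2-SVP is 0.1 kcal/mol off the one at ωB97M-V/def2-TZVP; the class's median added gives a sum of 90.9 kcal/mol, 0.0 kcal/mol away: within the allowance. This step is one of the 125 steps counted.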